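Study notes, for later. Start at the reactant end of the path: two partners, joined by no bond as drawn, `C[N-][N+]#Cc1ccc(C)cc1` and `C=NC`. With labels on the reacting atoms, the whole step is `Cc1ccc([C:7]#[N+:8][N-:5]C)cc1.C[N:1]=[CH2:2]>>Cc1ccc([C:7]2=[N:8][N:5](C)[CH2:2][N:1]2C)cc1`. As drawn, from left to right, this step is a 1,3-dipolar cycloaddition of a nitrile imine to an imine.

Go through the left side atom by atom. In `Cc1ccc([C:7]#[N+:8][N-:5]C)cc1` the chain runs C7, N8, N5. C7 carries the benzene ring, which has a methyl group at its para position, and C7 is triple-bonded to N8. N8 bears the formal plus charge; N5 bears the formal minus charge and a methyl group of its own. In `C[N:1]=[CH2:2]` there are two reacting atoms, double-bonded to each other: N1, which holds a methyl group, and C2, the methylene end.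

Now the right side. `Cc1ccc([C:7]2=[N:8][N:5](C)[CH2:2][N:1]2C)cc1` has a five-membered ring as drawn, and walking round it gives C7, N8, N5, C2, N1 and back to C7. Two bonds form: C7-N1 joins the carbon end of the chain to the imine nitrogen, and N5-C2 joins the nitrogen end of the chain to the methylene carbon. N1-C2 drops to a single bond. C7-N8 goes from triple to double as drawn, and the formal charges on N8 and N5 are gone.

Conventions for everything below. Unless something else is named, an energy here is an electronic energy at B3LYP-D3(BJ)/def2-SVP in the gas phase and a barrier is counted from the complex of the two partners. Bond orders are Wiberg bond orders in the IAO basis.

The pairs to watch along the path are C7 with N1 and N5 with C2. At 2% of the stretch of the path in which the bonds change, the electronic energy at B3LYP-D3(BJ)/def2-SVP in the gas phase is 3.2 kcal/mol above the complex of the two partners, with C7-N1 at 2.58 Å (bond order 0.05), N5-C2 at 2.70 Å (0.06).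

Where on this stretch does the transition state lie? The transition state is reached at 26% of the stretch of the path in which the bonds change. Is that early or late? Early or late is judged here by the bond orders: on average the two forming bonds have come 20% of their way at the transition state (early under 40%, late over 60%), which makes it early; the place on the way, in per cent of the stretch, is a second measure. And how high is it? The climb comes to a barrier of 6.5 kcal/mol above the complex of the two partners, in electronic energy at B3LYP-D3(BJ)/def2-SVP in the gas phase. Beside it the calculation places a barrier of 8.4 kcal/mol above the complex of the two partners, in electronic energy at ωB97M-V/def2-TZVP//B3LYP-D3(BJ)/def2-SVP in the gas phase.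

Do C7-N1 and N5-C2 change together or one after the other? Along the path N5-C2 lags behind C7-N1. Where on the stretch does each of them reach the midpoint of its change? C7-N1 reaches half of its change at 40% of the stretch of the path in which the bonds change, and N5-C2 reaches half of its change at 62% of that stretch. Along the path the bonds change in one stage.

Now C7-N1 and N5-C2 once more, on the product side of the stretch. At 98% of the stretch of the path in which the bonds change, the electronic energy at B3LYP-D3(BJ)/def2-SVP in the gas phase is 45.8 kcal/mol below the complex of the two partners, with C7-N1 at 1.44 Å (bond order 1.02), N5-C2 at 1.50 Å (0.95). At 98% of that stretch the path is not yet at its end: the energy there lies 8.2 kcal/mol above the minimum at the product end of the path. The calculation gives a reaction energy of -54.0 kcal/mol between the minima at the two ends of the path, in electronic energy at B3LYP-D3(BJ)/def2-SVP in the gas phase.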